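`C[n:2]1[n:5][n:7][c:3](-c2ccccc2C=O)[n:8]1`

The ring as drawn has five atoms: N2, N5, N7, C3 and N8. A methyl group sits on N2, and C3 carries a benzene ring whose ortho position bears a formyl group. N5, N7 and N8 carry no substituent. The reaction as drawn is `C[n:2]1[n:5][n:7][c:3](-c2ccccc2C=O)[n:8]1>>C[N-:2][N+:8]#[C:3]c1ccccc1C=O.[N:5]#[N:7]`. The step drawn here, read from left to right, is a loss of dinitrogen from a 2,5-disubstituted tetrazole to a nitrile imine.

Reading the two sides against each other, C3-N7 breaks and N2-N5 breaks. N5 and N7 leave as dinitrogen, with N5-N7 becoming a triple bond. The remaining chain joins N2 to N8 and N8 to C3. In that chain C3-N8 is drawn as a triple bond, N8 carries a formal positive charge and N2 a formal negative one. The methyl group stays on N2, and the aryl group stays on C3.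

The forecaster expected a demanding step because two covalent ring bonds have to break. The forecaster thought the aryl group on C3 and the methyl group on N2 would lower the barrier only modestly. The forecaster reasoned that N2-N5 was intrinsically weaker than C3-N7. It expected N2-N5 to lengthen earlier on the path with C3-N7 following. The forecaster pictured one concerted event with a single transition state and no intermediate. The forecaster assumed a step close to thermoneutral and expected the transition state to sit near the middle of the path.

Turning to the calculation, energies are given in electronic energy at B3LYP-D3(BJ)/def2-SVP in the gas phase, unless something else is named, and a barrier is counted from the minimum at the reactant end of the path. In what comes next, by bond order is meant the Wiberg bond order in the IAO basis. The pair to watch on the climb is C3-N7 and N2-N5: 26% into the stretch of the path in which the bonds change, the electronic energy at B3LYP-D3(BJ)/def2-SVP in the gas phase stands at 28.7 kcal/mol above the minimum at the reactant end of the path; C3-N7 is 1.41 Å long (bond order 1.12), N2-N5 is 1.83 Å long (0.72).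

Where on that stretch does the transition state lie? The transition state lies at 55% of the stretch of the path in which the bonds change. The blind forecast that the transition state would be central does not hold: judged by how far the bond changes have come, the transition state is late.

The height of that saddle point comes next. For the saddle point the calculation gives a barrier of 40.6 kcal/mol in electronic energy above the minimum at the reactant end of the path at B3LYP-D3(BJ)/def2-SVP in the gas phase. Beside it stands a barrier of 50.5 kcal/mol in electronic energy above the minimum at the reactant end of the path at ωB97M-V/def2-TZVP//B3LYP-D3(BJ)/def2-SVP in the gas phase. On the height, the blind forecast of 41.0 kcal/mol for the barrier in electronic energy above the minimum at the reactant end of the path at B3LYP-D3(BJ)/def2-SVP in the gas phase came out 0.4 kcal/mol too high, which counts as a hit.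

Do N2-N5 and C3-N7 change together or one after the other? The blind forecast that N2-N5 would change before C3-N7 along the path has the numbers leaning its way: they put N2-N5 ahead on the climb, though not by enough on every measure for a firm call. As to the shape of the path, the forecast that the path would run in one stage holds: along the path the bonds change in one stage.

Beyond the saddle point, attention stays on C3-N7 and N2-N5: 98% into the stretch of the path in which the bonds change, the electronic energy at B3LYP-D3(BJ)/def2-SVP in the gas phase stands at 25.6 kcal/mol above the minimum at the reactant end of the path; C3-N7 is 2.42 Å long (bond order 0.07), N2-N5 is 2.50 Å long (0.07). The point at 98% of that stretch is not the path's end: its energy stands 9.7 kcal/mol above the minimum at the product end of the path. The calculation finds a 15.9 kcal/mol reaction energy in electronic energy between the minima at the two ends of the path at B3LYP-D3(BJ)/def2-SVP in the gas phase. In electronic energy at this level, the step is more uphill than the nearly thermoneutral one that the forecaster assumed.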